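Which groups sit on or next to the reacting atoms in `C[CH2:8][CH2:9][CH:4](C)[CH3:1]>>C[CH:8]=[CH2:9].C[CH:4]=[CH2:1].[H][H]`? The reactant `CCCC(C)C` is a branched alkane with a methyl group on C8 and another methyl group, unlabelled, on C4. A class here gathers steps in which the same bonds change; in this step a hydrogen-hydrogen bond forms, a carbon-carbon bond breaks, two carbon-hydrogen bonds break and two carbon-carbon single bonds become double bonds; its fellow members are steps that start from one molecule, from two public data sets, recomputed here. The class takes in which changing bonds share an atom and leaves out all else in a structure; in size the members go up to 8 non-hydrogen atoms.

What links these atoms in the chain? C8 bears its methyl group, H8 and one further hydrogen, and it is bonded to the methylene carbon C9. C9 is bonded to C4, which bears one hydrogen, its methyl group and C1. C1 is itself a methyl carbon, and H1 is one of its three hydrogens.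

Which single bonds are lost and which one is made? C9-C4 breaks, and the chain parts into two pieces of three carbons each. C8-H8 breaks and C1-H1 breaks. H8-H1 forms from the two hydrogens they release.

Which atoms make up the ring at the saddle point? H8, C8, C9, C4, C1 and H1 form a ring of six atoms there.

What is new in the products? Two molecules of propene and the hydrogen molecule `[H][H]` leave the step. In `C[CH:8]=[CH2:9]`, C8-C9 rises to a double bond, and C8 now bears one hydrogen and its methyl group. In `C[CH:4]=[CH2:1]`, C4-C1 rises to a double bond, and C1 is now a methylene end.

Measured from the minimum at the reactant end of the path, the two barriers share one level, B3LYP-D3(BJ)/def2-SVP in the gas phase, which also gave geometries and harmonic frequencies; in this class one molecule passes through the saddle point. To the electronic barrier is added the change in zero-point energy, the energy that a molecule's vibrations keep even at absolute zero. This step has an electronic barrier of 90.9 kcal/mol; with zero-point energy it stands at 83.1 kcal/mol: a correction of -7.8 kcal/mol. 32 steps counted for the class: a median correction of -7.0 kcal/mol, four in five between -7.8 kcal/mol and -5.8 kcal/mol; this step's correction lies at the lower end of that range. For a further step of the class: its electronic barrier less 7.0 kcal/mol, margin 1.2 kcal/mol: enough in at least four of five counted steps. On this step the rule predicts 83.9 kcal/mol, the calculation finds 83.1 kcal/mol, 0.8 kcal/mol away, inside the margin. This step's electronic barrier is better taken from ωB97M-V/def2-TZVP, which on the same geometries gives 98.3 kcal/mol.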